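The bonds that have to be made and broken in `CC(C)(C)[C@H:3]1[CH:1]=[C:4](C)[O:9]1>>CC(C)(C)/[CH:3]=[CH:1]\[C:4](C)=[O:9]` all lie among four labelled atoms: O9, C3, C1 and C4. The step drawn here, read from left to right, is a four-electron ring opening of a 2H-oxete.

The reactant is a four-membered ring of one oxygen and three carbons, joined in the sequence O9, C3, C1, C4 and back to O9. C3 is the saturated ring carbon: it carries one hydrogen and a tert-butyl group, and it is the one stereocentre of the molecule as drawn. C1 carries one hydrogen and is doubly bonded to C4. C4 carries a methyl group and is singly bonded to O9, and O9 bears nothing beyond its two ring bonds.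

One bond breaks, O9-C3, and it is a ring bond, so the ring opens. No bond forms between atoms that stood apart in the reactant. The three remaining ring bonds change their order. O9-C4 rises to a double bond. C1-C3 rises to a double bond. C4-C1 drops to a single bond. The bonds to the tert-butyl group and to the methyl group stand as drawn on both sides, and no hydrogen changes its atom.

The product is an open-chain methyl ketone with a new carbonyl group at C4 and a new alkene between C1 and C3. That alkene is drawn cis, with the tert-butyl group on C3 and the acetyl group on C1 on the same side of it, and C3 is a stereocentre no more.

Both barriers are electronic energies in the gas phase, counted from the reactant at its lowest located minimum, on geometries from B3LYP-D3(BJ)/def2-SVP. -1.0 kcal/mol: by so much this step's barrier moves from B3LYP/def2-SVP, 29.5 kcal/mol, to B3LYP-D3(BJ)/def2-SVP, 28.5 kcal/mol. Over 206 steps of the class, computed alike, that change has a median of -0.5 kcal/mol; its middle eight tenths run from -0.9 kcal/mol to 0.0 kcal/mol: this step lies under the lower end of that span. Between B3LYP/def2-SVP and B3LYP-D3(BJ)/def2-SVP the class's median move is small, -0.5 kcal/mol: on a next step of this class computed alike it is the allowance that counts: 0.5 kcal/mol around the barrier at B3LYP/def2-SVP with the median added, as in eight of ten or more of these steps. Tried on this step: 29.0 kcal/mol expected, 28.5 kcal/mol found at B3LYP-D3(BJ)/def2-SVP: off by 0.5 kcal/mol, inside the allowance.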